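The question is which bonds change in the step `C[C@@H:9](O)[C:4](=O)[NH2:1]>>C[CH2:9]O.O=[C:4]=[NH:1]`, and what barrier that step has. As drawn, C9 carries a methyl group, a hydroxyl group, one hydrogen and the amide carbon C4, and the drawing marks C9 as a stereocentre. C4 is the carbonyl carbon of a primary amide: it has a double bond to an unlabelled oxygen, a single bond to C9 and a single bond to N1. N1 carries two hydrogens, H1 and one further hydrogen, and C4 is its one carbon neighbour. The reactant `C[C@@H:9](O)[C:4]([NH2:1])=O` is a hydroxy amide with its hydroxyl group on the carbon next to the carbonyl group, and this one step turns it into ethanol, `C[CH2:9]O`, and isocyanic acid, `[NH:1]=[C:4]=O`. Steps of two public data sets, computed anew, with the same pattern of forming, breaking and order-changing bonds between the same elements make up its class. The hydrogen H1 is the atom that changes partners. The N1-H1 bond breaks and the C9-H1 bond forms. The C9-C4 bond breaks as well, and this is the bond that divides the reactant into two molecules. C4-N1 rises to a double bond. At the saddle point the reacting atoms C9, C4, N1 and H1 form a ring of four atoms. The methyl and hydroxyl groups on C9, the oxygen on C4 and the second hydrogen on N1 are present on both sides of the reaction as drawn. In the products C9 bears the former H1 in place of C4, with two hydrogens now on that carbon, and C4 has double bonds to N1 and to oxygen, while N1 bears one hydrogen. Counted from the minimum at the reactant end of the path: electronic energies, gas phase, geometries from B3LYP-D3(BJ)/def2-SVP throughout. This step's barrier reads 93.1 kcal/mol at M06-2X/def2-TZVP and 93.3 kcal/mol at ωB97M-V/def2-TZVP, a move by +0.2 kcal/mol. That move has a median of -0.5 kcal/mol in its class (175 steps computed alike) and runs from -2.0 kcal/mol to +0.7 kcal/mol in eight of ten: this step lies inside that span. The class's median move, -0.5 kcal/mol, is small: what counts on a next step of this class computed alike is the allowance: the barrier at M06-2X/def2-TZVP with the median added came within 1.5 kcal/mol of the barrier at ωB97M-V/def2-TZVP in eight of ten or more of these steps. On this step itself 93.1 kcal/mol with the median added gives 92.6 kcal/mol, 0.7 kcal/mol from the 93.3 kcal/mol at ωB97M-V/def2-TZVP: within that allowance; taken as it is, the barrier at M06-2X/def2-TZVP misses that at ωB97M-V/def2-TZVP by 0.2 kcal/mol; this step is one of the 175 steps counted.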